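Which groups sit on or next to the reacting atoms? The step as drawn is `FC(F)(F)c1ccc(/[CH:7]=[CH:2]\[CH2:3][N:1]=[N+:4]=[N-:8])cc1>>FC(F)(F)c1ccc([C@@H:7]([N:8]=[N+:4]=[N-:1])[CH:2]=[CH2:3])cc1`.

The step drawn here, read from left to right, is a [3,3]-sigmatropic shift of an allylic azide (Winstein rearrangement).

What is the molecule on the left? It is `[N-:8]=[N+:4]=[N:1][CH2:3]/[CH:2]=[CH:7]\c1ccc(C(F)(F)F)cc1`, a chain of three carbons with an azide group at one end and an aryl ring at the other. C3 is a methylene carbon, and the azide group hangs from it through N1, with N4 at the centre of the group and N8 as its terminal nitrogen. C7 bears one hydrogen and a phenyl ring that carries a trifluoromethyl group para to C7. C2 and C7 share the double bond of the chain, and the ring and C3 stand cis across it.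

What is the molecule on the right? It is `[CH2:3]=[CH:2][C@H:7]([N:8]=[N+:4]=[N-:1])c1ccc(C(F)(F)F)cc1`, an isomer of the molecule on the left. C7 is a stereocentre here, drawn with one configuration, and C3 is the methylene end of a terminal vinyl group.

Which bonds are new, and which are gone? N8-C7 forms and N1-C3 breaks, one new bond and one lost. In the chain, C2-C7 drops to a single bond and C3-C2 rises to a double bond.

Which nitrogen is which on the two sides? N8, terminal on the left, is the atom bonded to carbon on the right, and N1 is the terminal atom there. The negative formal charge stands on N8 on the left and on N1 on the right.

In this class one molecule becomes another; the level is B3LYP-D3(BJ)/def2-SVP in the gas phase, for geometries and harmonic frequencies too; the two reaction energies told here are taken between the reactant and the product, each at its lowest located minimum, as the product side's energy less the reactant side's. This step has an electronic reaction energy of 2.7 kcal/mol; with zero-point energy it stands at 1.9 kcal/mol: a correction of -0.8 kcal/mol. Zero-point energy is what vibrations hold even at absolute zero; as many molecules leave as entered, and what changes is how stiff the vibrations are. Whatever the class, over 14,077 computed steps in which one molecule becomes another, the largest with 26 non-hydrogen atoms, around a median of 0.0 kcal/mol, four in five of the corrections lie from -0.9 kcal/mol to +1.8 kcal/mol; for any such step of a class not counted here the electronic reaction energy stands as the estimate; margin 1.8 kcal/mol. Narrowed to this class (108 counted steps) the median correction is -0.5 kcal/mol and four in five fall between -0.9 kcal/mol and -0.3 kcal/mol; this step lies inside that range. The reaction energy with zero-point energy of a further step of this class is estimated by its electronic reaction energy less 0.5 kcal/mol, the margin being 0.4 kcal/mol, as far as that range reaches from the median; neither margin says how accurate a reaction energy is at this level: each measures the spread of the correction. On this step the coarser rule adds nothing: 2.7 kcal/mol against 1.9 kcal/mol computed, 0.8 kcal/mol apart, inside the coarser rule's margin of 1.8 kcal/mol. By the class's rule the estimate is 2.7 kcal/mol less 0.5 kcal/mol, or 2.2 kcal/mol: a gap of 0.3 kcal/mol to the computed 1.9 kcal/mol, inside that rule's margin of 0.4 kcal/mol; of the two the class's rule lands nearer.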